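What do I mean by "the barrier" of this step, if one saddle point can carry several numbers?

Begin with the bonds, and take your time over the drawing: `O=C1CC[N+:5](=[CH2:8])[N-:9]1.CO[C:6](C)=[CH2:7]>>CO[C@@:6]1(C)[N:9]2C(=O)CC[N:5]2[CH2:8][CH2:7]1`. Two bonds form, C8-C7 and N9-C6. C8-N5 drops to a single bond, and C7-C6 drops to a single bond.

Read the atoms off one by one. C8 is the methylene carbon on the positively charged N5, and N9 is the negatively charged nitrogen beside the carbonyl carbon of the ring. C7 is the methylene end of the alkene, and C6 carries the methoxy and methyl groups. Once the two new bonds stand, N5, C8, C7, C6 and N9 lie in one new ring. The saddle point between the two ends of the path has the exo shape. Endo and exo go by the alkene's methyl group here, and not by its ether group.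

The step drawn here, read from left to right, is a 1,3-dipolar cycloaddition of an azomethine imine to an alkene.

Now your question can be split up. How high does this saddle point lie? Above which starting point is that height counted? And how far does the figure move when the same structures are treated by another method? Let us take these in turn.

We need one fixed convention to begin with: what follows is electronic energy at ωB97M-V/def2-TZVP on geometries from B3LYP-D3(BJ)/def2-SVP in the gas phase, with each barrier counted from the separated molecules, wherever nothing else is named. Read that way, the calculation gives a barrier of 10.3 kcal/mol in electronic energy above the separated molecules at ωB97M-V/def2-TZVP//B3LYP-D3(BJ)/def2-SVP in the gas phase.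

Next, the starting point. Two partners offer two zeros: the molecules apart, or the complex that they form at the reactant end of the path. The saddle point is the same structure in both counts, and the reference is what changes. With the second zero we get a barrier of 16.4 kcal/mol in electronic energy above the complex of the two partners at ωB97M-V/def2-TZVP//B3LYP-D3(BJ)/def2-SVP in the gas phase.

The distance between the two zeros can also be read on the level that made the geometries. Counted from the complex of the two partners the barrier in electronic energy at B3LYP-D3(BJ)/def2-SVP in the gas phase is 8.6 kcal/mol higher than counted from the separated molecules. Keep basis-set superposition in mind: with a double-zeta basis, partners that sit close use each other's basis functions, so the complex and the saddle point both come out a few kcal/mol too low relative to the separated molecules.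

Now hold the structures still and change the method. What does each level make of them? Level after level on the same structures (the saddle point and the minima on both sides, from B3LYP-D3(BJ)/def2-SVP), the barrier in electronic energy above the separated molecules in the gas phase reads 3.4 kcal/mol at B3LYP-D3(BJ)/def2-SVP, 13.0 kcal/mol at B3LYP/6-31G(d), 3.0 kcal/mol at B3LYP-D3(BJ)/6-31G(d), 2.7 kcal/mol at PBE0-D3(BJ)/def2-SVP and 10.3 kcal/mol at ωB97M-V/def2-TZVP. Take the changes one by one, each against the level of the geometries. Going from B3LYP-D3(BJ)/def2-SVP to B3LYP/6-31G(d)//B3LYP-D3(BJ)/def2-SVP, in electronic energy in the gas phase, raises the barrier, counted from the separated molecules, by 9.6 kcal/mol. Next, going from B3LYP-D3(BJ)/def2-SVP to B3LYP-D3(BJ)/6-31G(d)//B3LYP-D3(BJ)/def2-SVP, in electronic energy in the gas phase, moves the barrier, counted from the separated molecules, by 0.4 kcal/mol: the two values count as about the same. Then, going from B3LYP-D3(BJ)/def2-SVP to PBE0-D3(BJ)/def2-SVP//B3LYP-D3(BJ)/def2-SVP, in electronic energy in the gas phase, moves the barrier, counted from the separated molecules, by 0.7 kcal/mol: the two values count as about the same.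

Last, where does the step lead? It ends at the product `CO[C@]1(C)CCN2CCC(=O)N21`. The step has a -37.2 kcal/mol reaction energy in electronic energy between the minima at the two ends of the path at ωB97M-V/def2-TZVP//B3LYP-D3(BJ)/def2-SVP in the gas phase. The path has a -32.7 kcal/mol reaction energy in electronic energy between the minima at the two ends of the path at B3LYP-D3(BJ)/def2-SVP in the gas phase.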